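In the reactant `[CH:6](/[C-:7]=[NH2+:3])=[N:5]/[NH2:9]` the carbon C6 carries the hydrogen H6 and is drawn with a double bond to N5, which in turn bears the amino group N9. On its other side C6 is joined to C7, a carbon drawn with a negative formal charge and doubly bonded to N3, a nitrogen that holds two hydrogens and a positive formal charge. In the product `[NH:5]([C:6]#[C:7][NH2:3])[NH2:9]` the same chain of atoms remains, but the former H6 now sits on N5. The step is thus a shift of one hydrogen between two neighbouring atoms: C6-H6 breaks and N5-H6 forms. The drawn structures show what accompanies it. N5-C6 drops to a single bond, N3-C7 drops to a single bond, and the link between C6 and C7, single in the reactant, is drawn triple in the product. The formal charges on C7 and N3 are gone, and both ends of the product are amino nitrogens, N3 on an alkyne carbon and N9 on N5. At the saddle point H6, C6 and N5 form a ring of three atoms, and a bond that changes lies outside this ring.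

The saddle point and the minima on both sides of it were optimised at a single level; every other level enters as a single point on those structures. How high is the passage of H6 from C6 to N5, and how far does the answer depend on the level named with it? For the energies, the level is B3LYP-D3(BJ)/def2-SVP in the gas phase and the energies are given in electronic energy, unless something else is named; a barrier is counted from the minimum at the reactant end of the path. At the geometry's own level, the hydrogen shift has a barrier in electronic energy above the minimum at the reactant end of the path at B3LYP-D3(BJ)/def2-SVP in the gas phase that comes to 64.0 kcal/mol. The two ends of the path are separated by a reaction energy of 6.7 kcal/mol in electronic energy between the minima at the two ends of the path at B3LYP-D3(BJ)/def2-SVP in the gas phase. The next level in turn yields a barrier in electronic energy above the minimum at the reactant end of the path at M06-2X/def2-TZVP//B3LYP-D3(BJ)/def2-SVP in the gas phase that comes to 63.4 kcal/mol. Against the starting value, in electronic energy in the gas phase, the change from B3LYP-D3(BJ)/def2-SVP to M06-2X/def2-TZVP//B3LYP-D3(BJ)/def2-SVP moves the barrier, counted from the minimum at the reactant end of the path, by 0.6 kcal/mol, which counts as about the same. Here the calculation finds a reaction energy of 0.4 kcal/mol in electronic energy between the minima at the two ends of the path at M06-2X/def2-TZVP//B3LYP-D3(BJ)/def2-SVP in the gas phase. The third level assigns the same hydrogen shift a barrier in electronic energy above the minimum at the reactant end of the path at ωB97M-V/def2-TZVP//B3LYP-D3(BJ)/def2-SVP in the gas phase that comes to 64.4 kcal/mol. With it comes a reaction energy of 4.3 kcal/mol in electronic energy between the minima at the two ends of the path at ωB97M-V/def2-TZVP//B3LYP-D3(BJ)/def2-SVP in the gas phase. As for the barrier, in electronic energy in the gas phase, the change from B3LYP-D3(BJ)/def2-SVP to ωB97M-V/def2-TZVP//B3LYP-D3(BJ)/def2-SVP moves the barrier, counted from the minimum at the reactant end of the path, by 0.4 kcal/mol, which counts as about the same.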